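What does it cost to join these two molecules, and what does the transition state look like: `c1ccc2CCN([C@@H](c2c1)C1CC1)C[C:3]#[CH:2].c1cc(F)ccc1C[N:6]=[N+:5]=[N-:8]>>[c:3]1(CN2CCc3ccccc3[C@H]2C2CC2)[n:8][n:5][n:6](Cc2ccc(F)cc2)[cH:2]1`?

Let us begin with the groups on the reacting atoms. In the substrate, C2 and C3 are joined by a triple bond. C2 is the terminal carbon and carries a hydrogen, while C3 carries a methylene group. That methylene group is bonded to a ring nitrogen, and the carbon next to this nitrogen bears a cyclopropyl group. In the fluorobenzyl azide, N6 bears the benzylic methylene group, N5 is the middle nitrogen with a formal positive charge, and N8 is the terminal nitrogen with a formal negative charge. Two bonds form, C2-N6 and C3-N8, and a ring closes. The reaction is a cycloaddition of an azide to a terminal alkyne that gives the 1,4-triazole.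

Before any numbers, consider what a forecaster made of these structures. The forecaster reasoned that neither partner would be strongly activated. It expected the cost to come mainly from bending the azide away from linearity and bending the alkyne at both carbons. The forecaster thought that attraction between the large partners would trim the barrier slightly. The forecaster judged that the ring system beyond the methylene group would add little. For the forming bonds, the forecaster expected a mild inequality. It reasoned that N6 would be the more nucleophilic azide terminus and that the open carbon C2 could approach closely. It expected C2-N6 to be the shorter forming bond and C3-N8 the longer one.

Now we can turn to the calculation. OrbMol v2 (a neural network potential) supplied the coordinates and energies. The potential was trained to match ωB97M-V/def2-TZVPD. A small network trained on similar steps at the potential's target DFT level corrected both geometries and energies. Energies are gas-phase electronic energy, counted from the isolated molecules. GFN2-xTB yielded the Wiberg bond orders and the charges.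

Let us look at the saddle point. The computed structure shows a C2-N6 distance of 2.14 Å and C3-N8 at 2.16 Å at the saddle point. The guess of 2.11 Å for C2-N6 turned out 0.03 Å too short. The guess of 2.25 Å for C3-N8 proved 0.09 Å too long.

How much bond is there between the partners? The two new contacts show C2-N6 with a bond order of 0.26 and C3-N8 with a bond order of 0.27. Inside the partners, the same structure has C2-C3 with a bond order of 2.58, N6-N5 with a bond order of 1.46 and N5-N8 with a bond order of 2.08.

Which partner gives electrons? The substrate has given up electron density at the transition state, and the fluorobenzyl azide has taken up electron density at the saddle point.

So how high is the climb? The calculation arrives at an activation barrier of 15.2 kcal/mol. The blind forecast of 18.0 kcal/mol for the barrier ended up 2.8 kcal/mol too high. The path was followed from one initial conformer.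

Finally, what lies on the far side? The finished triazole ring has C2-N6 measuring 1.35 Å at the path's end and a C3-N8 distance of 1.36 Å at the path's product end. The balance of the step is a reaction energy of -78.9 kcal/mol between the separate, relaxed molecules of the two sides.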